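`C[C:1](C)=[CH:8][CH:2]=[O:5]`

Four atoms carry every change in this step, and at the saddle point they stand in a ring of four: C1, C8, C2 and O5. In the open chain `C[C:1](C)=[CH:8][CH:2]=[O:5]` they run in a line, C1 bearing two methyl groups at one end and the carbonyl oxygen O5 at the other.

What has to happen for `C[C:1]1(C)[O:5][CH:2]=[CH:8]1` to come out of it? The two ends of the chain must meet, and C1-O5 forms. Inside the chain, C1-C8 drops to a single bond, C2-C8 rises to a double bond, and C2-O5 drops to a single bond. The product as drawn is a small ring with one oxygen in it and the two methyl groups still on C1.

How high is the saddle point above the open chain? That question needs a convention. For all that comes next, the level is B3LYP-D3(BJ)/def2-SVP in the gas phase and the energies are given in electronic energy, unless something else is named; a barrier is counted from the minimum at the reactant end of the path. The saddle point and the minima on both sides of it were optimised there, and each of the further levels is a single point on those structures.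

What does the dispersion term do to the barrier? Here at B3LYP-D3(BJ)/def2-SVP, in electronic energy, the D3(BJ) dispersion term moves the barrier, counted from the minimum at the reactant end of the path, by 0.5 kcal/mol, which counts as about the same.

What happens on going to the next level, with another functional and another basis set? In the calculation, set against B3LYP-D3(BJ)/def2-SVP, M06-2X/def2-TZVP//B3LYP-D3(BJ)/def2-SVP moves the barrier, counted from the minimum at the reactant end of the path, by 0.5 kcal/mol, which counts as about the same, both in electronic energy in the gas phase.

And with the remaining level? Here, set against B3LYP-D3(BJ)/def2-SVP, ωB97M-V/def2-TZVP//B3LYP-D3(BJ)/def2-SVP lowers the barrier, counted from the minimum at the reactant end of the path, by 2.4 kcal/mol, both in electronic energy in the gas phase.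

Which reaction energies go with the ring closure? At the geometry's own level the calculation finds a 27.5 kcal/mol reaction energy in electronic energy between the minima at the two ends of the path at B3LYP-D3(BJ)/def2-SVP in the gas phase. The single points yield a 27.5 kcal/mol reaction energy in electronic energy between the minima at the two ends of the path at B3LYP/def2-SVP//B3LYP-D3(BJ)/def2-SVP in the gas phase, a 21.9 kcal/mol reaction energy in electronic energy between the minima at the two ends of the path at M06-2X/def2-TZVP//B3LYP-D3(BJ)/def2-SVP in the gas phase and a 21.9 kcal/mol reaction energy in electronic energy between the minima at the two ends of the path at ωB97M-V/def2-TZVP//B3LYP-D3(BJ)/def2-SVP in the gas phase.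

What, then, are the barriers themselves, level by level? For this closure of C1 onto O5, with the saddle point and the minima on both sides kept as optimised at B3LYP-D3(BJ)/def2-SVP, the barrier in electronic energy above the minimum at the reactant end of the path in the gas phase comes to 51.6 kcal/mol at B3LYP-D3(BJ)/def2-SVP, 52.1 kcal/mol at B3LYP/def2-SVP, 52.0 kcal/mol at M06-2X/def2-TZVP and 49.2 kcal/mol at ωB97M-V/def2-TZVP.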